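Which bonds have to be made and broken in `CC(=O)[N-:2][N+:3](C)=[CH2:6].CO/[CH:8]=[CH:9]/C>>CO[C@@H:8]1[CH2:6][N:3](C)[N:2](C(C)=O)[C@H:9]1C`, and what sits at the reacting atoms?

The step drawn here, read from left to right, is a 1,3-dipolar cycloaddition of an azomethine imine to an alkene.

Two bonds have to form, C6-C8 and N2-C9, and no drawn bond breaks outright. C6-N3 and C8-C9 each drop to a single bond. In the azomethine imine `CC(=O)[N-:2][N+:3](C)=[CH2:6]`, N2 carries the negative formal charge and an acetyl group. Its neighbour N3 carries the positive formal charge, a methyl group and the double bond to C6, a methylene carbon with two hydrogens. The alkene `CO/[CH:8]=[CH:9]/C` has a methoxy group on C8 and a methyl group on C9, each of these carbons also bears one hydrogen, and the two groups stand trans across C8-C9. In the product `CO[C@@H:8]1[CH2:6][N:3](C)[N:2](C(C)=O)[C@H:9]1C`, C6, N3, N2, C9 and C8 make up a five-membered ring, with no formal charge on either nitrogen. C8 and C9 are stereocentres of the product as drawn.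

The level is B3LYP-D3(BJ)/def2-SVP throughout, and the kind of energy is electronic; barriers are heights above the separated molecules; every structure stays as optimised in the gas phase; a solvent model changes the energy alone. This step's barrier stands at 9.7 kcal/mol in the gas phase and at 10.8 kcal/mol in a conductor-like polarizable continuum model of toluene; the shift with the change of medium is +1.1 kcal/mol. Looking at all 222 counted steps of this class, eight of ten shifts lie from +0.8 kcal/mol to +2.6 kcal/mol, around a median of +1.6 kcal/mol; this step, itself counted, lies within that span. Turning to a further step of this class, add 1.6 kcal/mol to the value in the gas phase, and the result estimates that step's barrier in the conductor-like model of toluene, in most cases within 1.0 kcal/mol (so far does the span reach from its median); the margin speaks of the shift alone and leaves open whether the continuum model is right; the margin of this class is larger than half of its median shift (1.0 kcal/mol against 1.6 kcal/mol): in eight of ten counted steps the barrier shifts the same way, by +0.8 kcal/mol at one end and +2.6 kcal/mol at the other. This step's barrier by the rule is 9.7 kcal/mol plus 1.6 kcal/mol, which is 11.3 kcal/mol; the calculation in the conductor-like model of toluene gives 10.8 kcal/mol, so that 0.5 kcal/mol lies between the two, inside the margin; with nothing added the gap would be 1.1 kcal/mol.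

How often such an estimate holds was counted on some computed cases of the class; for further cases it may hold less often.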